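Look first at what the forecaster had in front of it: the structures, the bonds that change, the level, the medium and the question. It saw no number of the calculation, neither a length nor an energy. So you start where it started, with the drawing. The step, with labels on the reacting atoms, is `CO[c:2]1[cH:5][cH:4]o[cH:7]1.CCOC(=O)C[CH:9]=[O:1]>>CCOC(=O)C[C@@H:9]1[C@H:7]2O[C@H:4]([CH:5]=[C:2]2OC)[O:1]1`. The step drawn here, read from left to right, is a hetero-Diels-Alder reaction of a diene with a heterodienophile. Partner A is `CO[c:2]1[cH:5][cH:4]o[cH:7]1`, which bears C2, C4, C5 and C7, and partner B is `CCOC(=O)C[CH:9]=[O:1]`, which bears O1 and C9.

What can you read off? Partner A is a five-membered ring with one ring oxygen. C7 and C4 are the two ring carbons bonded to that oxygen. C2 stands next to C7 and bears the methoxy group, and C5 links C2 to C4. Partner B carries an aldehyde at C9, with O1 as its oxygen, and a methylene links C9 to the ester group. Which bonds must form? Two: C7-C9 and C4-O1. As drawn, C9-O1 drops to a single bond, C7-C2 and C5-C4 drop to single bonds, and C2-C5 rises to a double bond.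

What would someone make of this with no computer at hand? The forecaster reasoned that the lone pair of the methoxy oxygen would push density through the ring. It reasoned that this would make C7 the most nucleophilic site of partner A. It expected C9 to be the electrophilic end of partner B. The forecaster thought that the ester group would sharpen that polarity. The forecaster expected C7-C9 to be the shorter of the two forming bonds at the transition state. It expected the bond from the less nucleophilic carbon to stay long. How high should the climb be? The forecaster thought that the ring would be a reluctant diene and that an aldehyde would be a weak dienophile. It reasoned that bringing two molecules together would push the free-energy barrier up further. And where should the transition state sit on the path? The forecaster judged that the one bond would be only moderately formed and that the other would be still open. It concluded that the transition state would be central.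

Now turn to the calculation. How long are the two new bonds at the saddle point? The optimised structure has C7-C9 at 1.84 Å at the transition state. The forecast of 2.05 Å for C7-C9 turned out 0.21 Å too long. Across the ring, the other new bond comes out with C4-O1 at 2.06 Å. The forecast of 2.45 Å for C4-O1 turned out 0.39 Å too long. At the other end of the path stand C7-C9 at 1.57 Å at the product end of the path and C4-O1 at 1.45 Å.

Lengths are one measure, and bond orders are another. By bond order is meant the Wiberg bond order in the IAO basis, by charge the IAO charge, at B3LYP-D3(BJ)/def2-SVP. The two new bonds show C7-C9 with a bond order of 0.61 at the transition state and C4-O1 with a bond order of 0.34. Within the old ring you find C2-C5 with a bond order of 1.48, C7-C2 with a bond order of 1.14 and C5-C4 with a bond order of 1.28. The carbonyl bond stands at the same point with C9-O1 with a bond order of 1.34. How far has each new bond come? C7-C9 has made 64% of its change in bond order, and C4-O1 has made 37% of its change in bond order. The two forming bonds have made 51% of their change in bond order on average. The blind forecast that the transition state would be central holds: this is a central transition state. And the path as a whole? The path runs in one stage.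

What of the frontier orbitals of the two partners? The gap from the HOMO of partner A to the LUMO of partner B at B3LYP-D3(BJ)/def2-SVP, 4.7 eV, is smaller than the gap from the HOMO of partner B to the LUMO of partner A at B3LYP-D3(BJ)/def2-SVP, 7.4 eV. How much charge has moved by the saddle point? Partner A has given up 0.33 e of charge at the transition state, and partner B has taken up 0.33 e of charge at the transition state.

That leaves the energies. Unless the sentence names something else, read every energy as free energy (harmonic, 1 atm) at ωB97M-V/def2-TZVP on geometries from B3LYP-D3(BJ)/def2-SVP in the gas phase and every barrier as measured from the separated molecules. For the step from end to end you get an 11.4 kcal/mol reaction energy at ωB97M-V/def2-TZVP//B3LYP-D3(BJ)/def2-SVP in the gas phase, in free energy (harmonic, 1 atm), between the separate, relaxed molecules of the two sides. And the climb to the saddle point? The calculation gives a barrier of 32.0 kcal/mol at ωB97M-V/def2-TZVP//B3LYP-D3(BJ)/def2-SVP in the gas phase, in free energy (harmonic, 1 atm), above the separated molecules. The blind forecast of 28.0 kcal/mol for the barrier in free energy (harmonic, 1 atm) above the separated molecules at ωB97M-V/def2-TZVP//B3LYP-D3(BJ)/def2-SVP in the gas phase turned out 4.0 kcal/mol too low.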